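`O=[C:6]=[CH:1]Br.COc1ccccc1[CH:2]=[O:7]`

Which bonds are new and which are gone on the way from bromoketene and ortho-methoxybenzaldehyde to their product, and what sits at the reacting atoms? Bromine and one hydrogen sit on C1 of the bromoketene `O=[C:6]=[CH:1]Br`, and the carbonyl carbon C2 of the aldehyde `COc1ccccc1[CH:2]=[O:7]` carries one hydrogen and a benzene ring, whose methoxy group stands on the ring carbon neighbouring the one bonded to C2. The product side is `COc1ccccc1[C@H:2]1[C@@H:1](Br)[C:6](=O)[O:7]1`. As drawn, from left to right, this step is a [2+2] cycloaddition of a ketene with a carbonyl compound to a beta-lactone. In the bromoketene, C6 is the central carbon, double-bonded to C1 and to its own oxygen. In the aldehyde, O7 is the carbonyl oxygen, double-bonded to C2 and bonded to nothing else. The product holds one four-membered ring, running C2, C1, C6, O7 and back to C2. C1-C2 is a new bond, joining the bromine-bearing carbon to the former aldehyde carbon. C6-O7 is new as well, and it closes the ring. What is gone is one bond of each double bond between the reacting atoms: C1-C6 drops to a single bond, and C2-O7 drops to a single bond. C1 and C2 each now hold four different groups, and the product is drawn with a defined configuration at each. Reaction energies are differences between the separate, relaxed molecules of the two sides; both levels are run on one set of geometries, from B3LYP-D3(BJ)/def2-SVP; the comparison is of electronic energies in the gas phase. The reaction energy of this step is -33.7 kcal/mol at M06-2X/def2-TZVP, -35.6 kcal/mol at ωB97M-V/def2-TZVP: the reaction energy shifts by -1.9 kcal/mol. Within the class, over 383 counted steps, the shift has a median of -1.7 kcal/mol, eight of ten from -2.2 kcal/mol to -1.2 kcal/mol; this step, one of those counted, lies inside that span. As to a further step of the class, take 1.7 kcal/mol off the value at M06-2X/def2-TZVP, and the result estimates that step's reaction energy at ωB97M-V/def2-TZVP, with a margin of 0.5 kcal/mol, that span's farthest reach from its median; that margin is on the change of level alone. Worked on this step, -33.7 kcal/mol less 1.7 kcal/mol makes -35.4 kcal/mol; the value computed at ωB97M-V/def2-TZVP is -35.6 kcal/mol, a gap of 0.2 kcal/mol, inside the margin.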